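`C=C/[N:6]=[CH:5]\[C:1](N)=O`

A: Both molecules carry a carbamoyl group on the imine carbon: C5 bears that group through C1, plus one hydrogen, and N6 bears the alkenyl group. The vinyl member is `C=C/[N:6]=[CH:5]\[C:1](N)=O` and the 1-aminovinyl member is `C=C(N)/N=C\C(N)=O`.

B: Which bonds change?

A: The carbamoyl group moves from C5 to N6: C1-N6 forms and C1-C5 breaks, in the same step. The vinyl product is drawn as `[H]/[C-:5]=[N+:6](/C=C)[C:1](N)=O`, with a negative formal charge on C5 and a positive one on N6.

B: Where does the change between the two sit?

A: Next to a reacting atom. The amino group stands on the alkenyl carbon bonded to N6, where the vinyl member has a hydrogen. Nothing else differs.

B: What would one expect from that?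

A: The forecaster reasoned that the N6 lone pair would attack C1. It expected the vinyl double bond to tie up part of that lone pair. The forecaster argued that the amino group would push the lone pair out of that conjugation and leave it more nucleophilic. It reasoned that the amino-bearing alkene would also tolerate positive charge on N6 better. The forecaster expected the 1-aminovinyl member to have the lower barrier. It guessed a figure for the gap between the two barriers as well.

The level is ωB97M-V/def2-TZVP//B3LYP-D3(BJ)/def2-SVP in the gas phase and the energies are given in electronic energy, unless something else is named; a barrier is counted from the minimum at the reactant end of the path. The blind forecast that the 1-aminovinyl member would have the lower barrier holds: the barrier in electronic energy above the minimum at the reactant end of the path at ωB97M-V/def2-TZVP//B3LYP-D3(BJ)/def2-SVP in the gas phase for the vinyl member, 92.0 kcal/mol, is higher than that for the 1-aminovinyl member, 86.6 kcal/mol. On the size of the gap, the blind forecast of 3.0 kcal/mol for the gap by which the 1-aminovinyl member would lie below the other, both barriers taken in electronic energy above the minimum at the reactant end of the path at ωB97M-V/def2-TZVP//B3LYP-D3(BJ)/def2-SVP in the gas phase, came out 2.4 kcal/mol too small.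

B: Set the two members directly against each other.

A: The barrier in electronic energy above the minimum at the reactant end of the path at ωB97M-V/def2-TZVP//B3LYP-D3(BJ)/def2-SVP in the gas phase of the 1-aminovinyl member lies 5.4 kcal/mol below that of the vinyl member.

B: Now the transition states. The group stands beside N6. The bond to ask about is C1-N6, then C1-C5. What does the vinyl member show?

A: Charges are IAO charges and bond orders are Wiberg bond orders in the IAO basis, at B3LYP-D3(BJ)/def2-SVP. At the transition state of the vinyl member, C1-C5 is further along than C1-N6.

B: And with the 1-aminovinyl member beside it?

A: The two members are about the same in the mean share of their change in bond order that the two forming and breaking bonds have made, the charge on C1, the charge on N6 and the synchronicity, all at the transition state. The transition state is central in both members.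

B: What about C5, the atom drawn with the negative formal charge in the product?

A: The charge on C5 at the transition state of the vinyl member, -0.26 e, is more positive than that at the transition state of the 1-aminovinyl member, -0.29 e.

B: Where does each step end?

A: The reaction energy in electronic energy between the minima at the two ends of the path at ωB97M-V/def2-TZVP//B3LYP-D3(BJ)/def2-SVP in the gas phase for the vinyl member, 37.4 kcal/mol, is higher than that for the 1-aminovinyl member, 31.5 kcal/mol.

B: And the barriers with the energies of the geometry calculation itself?

A: The vinyl member has a barrier of 96.4 kcal/mol in electronic energy above the minimum at the reactant end of the path at B3LYP-D3(BJ)/def2-SVP in the gas phase for the vinyl member. The 1-aminovinyl member comes to a barrier of 92.6 kcal/mol in electronic energy above the minimum at the reactant end of the path at B3LYP-D3(BJ)/def2-SVP in the gas phase for the 1-aminovinyl member.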